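`COc1ccccc1[C-:1]([CH:7]=[CH2:2])[N+:3](C)=[CH2:4]>>COc1ccccc1[C:1]1=[CH:7][CH2:2][CH2:4][N:3]1C`

`C[Si](C)(C)[C-:1]([CH:7]=[CH2:2])[N+:3](C)=[CH2:4]>>C[Si](C)(C)[C:1]1=[CH:7][CH2:2][CH2:4][N:3]1C`

One class holds both reactions shown: taken from left to right as drawn, either one is a 1,5-electrocyclisation of a C-vinyl azomethine ylide.

Both reactions start from the same open chain of five atoms on the left-hand side, running C2, C7, C1, N3, C4, with a formal negative charge on C1 and a formal positive charge on N3. A double bond joins C7 and C2 at one end of the chain, and another joins N3 and C4 at the other end. On the right-hand side of both stands a neutral five-membered ring made of those same atoms. The new bond is C4-C2, which closes the ring. C1-C7 rises to a double bond, while C7-C2 and N3-C4 each drop to a single bond. The two formal charges are gone.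

The one group that is changed stands on C1. In the 2-methoxyphenyl member it is a benzene ring bound to C1 through a ring carbon, with a methoxy group on the neighbouring ring carbon. In the trimethylsilyl member it is a silicon atom bearing three methyl groups, bound to C1 through the silicon. On each side the group sits directly on C1, an atom whose bonds change, and C1 stands two bonds from C2 and two bonds from C4.

Reactants and products keep the structures optimised at B3LYP-D3(BJ)/def2-SVP, at whichever level their energy is computed; for both members the reaction energy is taken between the reactant and the product, each at its lowest located minimum, right-hand side less left-hand side; reaction energies are ranked with their signs, the more negative being the lower, and not ranked at 1.0 kcal/mol or less apart; only the level changes; the reaction energies stay electronic and in the gas phase.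

At B3LYP/def2-SVP, -37.7 kcal/mol is computed as the reaction energy of the 2-methoxyphenyl member, -41.7 kcal/mol as that of the trimethylsilyl member; the difference comes to 4.0 kcal/mol, and the lower value belongs to the trimethylsilyl member.

The reaction energies at B3LYP-D3(BJ)/def2-SVP are -36.6 kcal/mol (the 2-methoxyphenyl member) and -41.0 kcal/mol (the trimethylsilyl member); the difference comes to 4.4 kcal/mol, and the lower value belongs to the trimethylsilyl member.

On paper, the trimethylsilyl member's reaction forwards and the 2-methoxyphenyl member's backwards add up to an exchange, whose energy is the trimethylsilyl member's reaction energy less the 2-methoxyphenyl member's.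

The 2-methoxyphenyl member's reaction energy shifts by +1.1 kcal/mol between B3LYP/def2-SVP and B3LYP-D3(BJ)/def2-SVP; the trimethylsilyl member's shifts by +0.7 kcal/mol; the difference reads -4.0 kcal/mol at B3LYP/def2-SVP and -4.4 kcal/mol at B3LYP-D3(BJ)/def2-SVP and so changes by 0.4 kcal/mol.

In this class, where 154 pairs of 112 reactions are counted, this change of level shifts a reaction energy by 0.6 kcal/mol and the difference within a pair by 0.2 kcal/mol, median sizes; in eight pairs out of ten the difference changes by at most 0.8 kcal/mol; of 129 pairs with a lower member at B3LYP/def2-SVP, that member is still the lower at B3LYP-D3(BJ)/def2-SVP in 126, the other one in none, and the call is too close in 3; this pair is one of the pairs counted for the class.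

If a pair is a new one of this class, estimate the difference at B3LYP-D3(BJ)/def2-SVP by the one at B3LYP/def2-SVP; eight times out of ten the two lie within 0.8 kcal/mol; of the 129 ranked pairs the ranking survives in 126; single reaction energies are shifted at least twice as much, 0.6 kcal/mol against 0.2 kcal/mol in the median; what is measured is the change of level, not the error of either level.

Held against that rule, this pair's difference changes by 0.4 kcal/mol, within the rule's 0.8 kcal/mol; the trimethylsilyl member stays the lower member, at B3LYP/def2-SVP and at B3LYP-D3(BJ)/def2-SVP.

How often such an estimate holds was counted on some computed cases of the class; for further cases it may hold less often.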